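`COc1cccc([C:5]2=[CH:9][CH2:8][S:3](=O)(=O)[C@@H:1]2C)c1`

Notes on this step, for later. The ring has five atoms: S3, C1, C5, C9 and C8. S3 carries two oxygens and is bonded to C1 and C8. C1 bears a methyl group and one hydrogen, and it is a stereocentre. C5 bears the meta-methoxyphenyl group and is double-bonded to C9. C8 is a methylene group bonded to C9 and S3.

The reaction as drawn: `COc1cccc([C:5]2=[CH:9][CH2:8][S:3](=O)(=O)[C@@H:1]2C)c1>>COc1cccc(/[C:5]([CH:9]=[CH2:8])=[CH:1]\C)c1.O=[S:3]=O`

As drawn, from left to right, this step is a cheletropic loss of sulfur dioxide from a 3-sulfolene to a diene.

Reading the drawing, C1-S3 and C8-S3 break, so two bonds break and none forms. C1-C5 rises to a double bond, C8-C9 rises to a double bond, and C5-C9 drops to a single bond.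

The forecaster reasoned that the stability of the expelled sulfur dioxide and the gain in conjugation should drive the step. The forecaster argued that two carbon-sulfur bonds breaking at once should oppose it. The forecaster expected the methyl group on C1 to weaken C1-S3. The aryl group on C5 should help the developing diene, and that should trim the barrier. The forecaster expected the reaction to be uphill in electronic energy, and it reasoned that the bonds of sulfur dioxide should not fully repay the two broken carbon-sulfur bonds. Conjugation and substitution should narrow that gap.

Now for numbers: energies are given in electronic energy at ωB97M-V/def2-TZVP//B3LYP-D3(BJ)/def2-SVP in the gas phase, unless something else is named, and a barrier is counted from the minimum at the reactant end of the path. The calculation finds a barrier in electronic energy above the minimum at the reactant end of the path at ωB97M-V/def2-TZVP//B3LYP-D3(BJ)/def2-SVP in the gas phase that comes to 33.0 kcal/mol. The blind forecast of 31.0 kcal/mol for the barrier in electronic energy above the minimum at the reactant end of the path at ωB97M-V/def2-TZVP//B3LYP-D3(BJ)/def2-SVP in the gas phase was 2.0 kcal/mol too low, which counts as a hit.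

Next, the same saddle point in other kinds of energy. Zero-point energy comes in, and the step then has a barrier in electronic energy with zero-point energy above the minimum at the reactant end of the path at ωB97M-V/def2-TZVP//B3LYP-D3(BJ)/def2-SVP in the gas phase that comes to 30.8 kcal/mol. Moving to enthalpy gives a barrier in enthalpy above the minimum at the reactant end of the path at ωB97M-V/def2-TZVP//B3LYP-D3(BJ)/def2-SVP in the gas phase that comes to 31.2 kcal/mol. The free energy of activation is the free-energy difference between the saddle point and the reactant minimum, the quantity that enters a rate. The harmonic treatment gives a barrier in free energy (harmonic, 1 atm) above the minimum at the reactant end of the path at ωB97M-V/def2-TZVP//B3LYP-D3(BJ)/def2-SVP in the gas phase that comes to 30.4 kcal/mol. With the low modes after Grimme, the step shows a barrier in free energy (low modes after Grimme, 1 atm) above the minimum at the reactant end of the path at ωB97M-V/def2-TZVP//B3LYP-D3(BJ)/def2-SVP in the gas phase that comes to 30.4 kcal/mol. Changing the standard state in the harmonic treatment gives a barrier in free energy (harmonic, 1 M) above the minimum at the reactant end of the path at ωB97M-V/def2-TZVP//B3LYP-D3(BJ)/def2-SVP in the gas phase that comes to 30.4 kcal/mol. The same change with the Grimme treatment gives a barrier in free energy (low modes after Grimme, 1 M) above the minimum at the reactant end of the path at ωB97M-V/def2-TZVP//B3LYP-D3(BJ)/def2-SVP in the gas phase that comes to 30.4 kcal/mol.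

Now the same geometries at other levels. With the saddle point and the minima on both sides kept as optimised at B3LYP-D3(BJ)/def2-SVP, the barrier in electronic energy above the minimum at the reactant end of the path in the gas phase comes to 20.0 kcal/mol at B3LYP-D3(BJ)/def2-SVP, 24.8 kcal/mol at B3LYP-D3(BJ)/def2-TZVP, 27.0 kcal/mol at PBE0-D3(BJ)/def2-SVP, 28.9 kcal/mol at ωB97X-D/6-311+G(d,p) and 33.0 kcal/mol at ωB97M-V/def2-TZVP. Keeping the functional and changing the basis set, in electronic energy in the gas phase, the change from B3LYP-D3(BJ)/def2-SVP to B3LYP-D3(BJ)/def2-TZVP//B3LYP-D3(BJ)/def2-SVP raises the barrier, counted from the minimum at the reactant end of the path, by 4.7 kcal/mol. Keeping the basis set and changing the functional, in electronic energy in the gas phase, the change from B3LYP-D3(BJ)/def2-SVP to PBE0-D3(BJ)/def2-SVP//B3LYP-D3(BJ)/def2-SVP raises the barrier, counted from the minimum at the reactant end of the path, by 6.9 kcal/mol. Changing both, in electronic energy in the gas phase, the change from B3LYP-D3(BJ)/def2-SVP to ωB97X-D/6-311+G(d,p)//B3LYP-D3(BJ)/def2-SVP raises the barrier, counted from the minimum at the reactant end of the path, by 8.9 kcal/mol.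

Solvent comes last, through two continuum models for each of two media. Going from the gas phase to a conductor-like polarizable continuum model of acetonitrile at B3LYP-D3(BJ)/def2-SVP, in electronic energy, raises the barrier, counted from the minimum at the reactant end of the path, by 1.4 kcal/mol, and going from the gas phase to the SMD (solvation model based on density) continuum model of acetonitrile at B3LYP-D3(BJ)/def2-SVP, in electronic energy, raises the barrier, counted from the minimum at the reactant end of the path, by 1.5 kcal/mol. Turning to the second medium, going from the gas phase to a conductor-like polarizable continuum model of toluene at B3LYP-D3(BJ)/def2-SVP, in electronic energy, moves the barrier, counted from the minimum at the reactant end of the path, by 0.9 kcal/mol, which counts as about the same, and going from the gas phase to the SMD (solvation model based on density) continuum model of toluene at B3LYP-D3(BJ)/def2-SVP, in electronic energy, moves the barrier, counted from the minimum at the reactant end of the path, by 0.8 kcal/mol, which counts as about the same.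

That leaves where the step leads. The step has a reaction energy in electronic energy between the minima at the two ends of the path at B3LYP-D3(BJ)/def2-SVP in the gas phase that comes to 2.7 kcal/mol. It also has a reaction energy in electronic energy between the minima at the two ends of the path at ωB97M-V/def2-TZVP//B3LYP-D3(BJ)/def2-SVP in the gas phase that comes to 15.7 kcal/mol. The blind forecast of 10.0 kcal/mol for the reaction energy in electronic energy between the minima at the two ends of the path at ωB97M-V/def2-TZVP//B3LYP-D3(BJ)/def2-SVP in the gas phase was 5.7 kcal/mol too low.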